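Start at the reactant end of the path, where every bond still stands as drawn: `[CH:4]#[N+:8][CH2-:1].C[Si](C)(C)OC[C:2]#[CH:7]>>C[Si](C)(C)OC[C:2]1=[CH:7][CH:4]=[N:8][CH2:1]1`.

As drawn, from left to right, this step is a 1,3-dipolar cycloaddition of a nitrile ylide to an alkyne.

What is the first partner? It is the nitrile ylide `[CH:4]#[N+:8][CH2-:1]`, a chain of three heavy atoms: C4, N8 and C1. C4 carries one hydrogen and is joined to N8 by a triple bond. N8 bears the formal positive charge. C1, a methylene end, bears the formal negative charge. Both ends of this chain carry hydrogen and nothing else.

What is the second partner? It is the alkyne `C[Si](C)(C)OC[C:2]#[CH:7]`, whose reacting atoms C7 and C2 are joined by a triple bond. C7 is the terminal carbon and bears one hydrogen. C2 bears a methylene group, the carbon of that group is bonded to an oxygen, and the oxygen is bonded to a trimethylsilyl group. The two ends of the alkyne therefore differ as drawn: a hydrogen sits on C7, and the silyl ether side chain sits on C2.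

Which atoms meet? Two bonds form, each joining one partner to the other. C4-C7 forms between the two carbons that each carry one hydrogen. C1-C2 forms between the methylene end of the nitrile ylide and the substituted carbon of the alkyne. The drawing shows no bond breaking outright. C7-C2 drops to a double bond.

What stands at the other end of the path? The product is `C[Si](C)(C)OC[C:2]1=[CH:7][CH:4]=[N:8][CH2:1]1`. Its ring has five members, four carbons and one nitrogen. Going round it, the atoms run C1, N8, C4, C7, C2 and back to C1, so the nitrile ylide brings three ring atoms and the alkyne brings two.

How are these ring atoms bonded as drawn? One double bond joins C2 and C7, and a second double bond joins C4 and N8. C1 is now a methylene group in the ring, bonded to N8 and C2. C4 and C7 keep one hydrogen each. The side chain with its oxygen and trimethylsilyl group stays on C2, drawn alike on both sides of the reaction.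

Counted from the complex of the two partners, the energies are electronic, at B3LYP-D3(BJ)/def2-SVP in the gas phase; how far a bond has come is measured by the share made of its change in Wiberg bond order from end to end of the path. The barrier comes to 10.8 kcal/mol, the reaction energy to -88.5 kcal/mol. The saddle point has C4-C7 at 2.41 Å (bond order 0.23) and C1-C2 at 2.51 Å (bond order 0.20).

On the mean the two forming bonds have come 20% of their way at the saddle point; the 207 steps of its class computed alike show a median of 19%, eight of ten between 16% and 20%: this step lies at the upper edge of that span, within a point of its end. These steps split at their median reaction energy, -86.8 kcal/mol: the more downhill half has its saddle points at a median of 18%, the other half at 19%: within a point of each other: in this class the two halves do not part; this step is of the more downhill half. Beside two other classes computed alike, from the most downhill on, each with its median reaction energy and the median of how far the bonds have come at its saddle points: this step's class, 207 steps: -86.8 kcal/mol, 19%; a transfer of two hydrogens from an amine borane to an imine, 82 steps: -20.6 kcal/mol, 38%; a sulfoxide syn elimination, 70 steps: +1.4 kcal/mol, 50%. On a next step of this step's class allow for 3 points to either side of the class's median: eight of ten or more of its steps lie within that. At the more reliable ωB97M-V/def2-TZVP the median reaction energy for the sulfoxide syn elimination would be about +10 kcal/mol in place of +1.4 kcal/mol.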